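`[CH2:9]=[O+:7][O-:1].CO/[CH:8]=[CH:3]/C=O>>CO[C@H:8]1[CH2:9][O:7][O:1][C@@H:3]1C=O`

`[CH2:9]=[O+:7][O-:1].CC/[CH:8]=[CH:3]/C=O>>CC[C@@H:8]1[CH2:9][O:7][O:1][C@H:3]1C=O`

Taken from left to right as drawn, the one reaction is a 1,3-dipolar cycloaddition of a carbonyl oxide to an alkene and so is the other.

One change between the two: the group on C8 is methoxy in the methoxy member and ethyl in the ethyl member. Left-hand side of each: two molecules. One is the carbonyl oxide, three atoms in a row, with C9 double-bonded to a positively charged O7, which carries a negatively charged O1. The other is the alkene, C8 double-bonded to C3, with a formyl group on C3. Right-hand side of each: one molecule, a five-membered ring with two neighbouring oxygens in it. Going round the ring: C9, O7, O1, C3, C8. Two bonds form, C9-C8 and O1-C3. C9-O7 drops to a single bond, C8-C3 drops to a single bond, and the charges on O7 and O1 are gone. The varied group sits directly on C8, an atom whose bonds change, on both sides: an alkene carbon at the left, a ring carbon at the right. Methoxy is bound to C8 through its oxygen, ethyl through carbon.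

Either member's reaction energy is a difference between the separate, relaxed molecules of the two sides: right-hand side less left-hand side; two reaction energies within 1.0 kcal/mol of each other are too close to call; otherwise the more negative one is named as the lower; the four reaction energies are electronic energies, computed for the gas phase; structures are not part of the comparison: reactants and products are those optimised at B3LYP-D3(BJ)/def2-SVP for both levels.

Taken at B3LYP-D3(BJ)/def2-SVP, the reaction energy is -55.3 kcal/mol in the methoxy member's case and -62.2 kcal/mol in the ethyl member's: the ethyl member is lower in reaction energy by 6.9 kcal/mol.

The methoxy member's reaction energy at ωB97M-V/def2-TZVP amounts to -61.0 kcal/mol, the ethyl member's to -66.8 kcal/mol; the ethyl member's reaction energy is the lower of the two, by 5.8 kcal/mol.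

Run the ethyl member's reaction forwards and the methoxy member's backwards, on paper: the energy of that exchange is the ethyl member's reaction energy less the methoxy member's.

The step from B3LYP-D3(BJ)/def2-SVP to ωB97M-V/def2-TZVP changes the reaction energy of the methoxy member by -5.7 kcal/mol and that of the ethyl member by -4.6 kcal/mol: the difference goes from -6.9 kcal/mol to -5.8 kcal/mol, a change of 1.1 kcal/mol.

For this class the count runs over 196 pairs, which draw on 175 reactions: signs aside, the median is 4.2 kcal/mol for a reaction energy's shift and 0.9 kcal/mol for a difference's change, and 1.5 kcal/mol bounds the change in eight pairs out of ten; a lower member can be named at B3LYP-D3(BJ)/def2-SVP in 136 pairs: at ωB97M-V/def2-TZVP the same member is lower in 116, the other in none, and the call is too close in 20; this pair is part of that count.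

Given a further pair from this class, carry the difference at B3LYP-D3(BJ)/def2-SVP over unchanged; eight times out of ten the difference at ωB97M-V/def2-TZVP lies within 1.5 kcal/mol of that; the lower member stays the lower in 116 of 136 pairs that can be ranked; the 0.9 kcal/mol of a difference compares with 4.2 kcal/mol for a reaction energy on its own: at least double; the counts compare one setting with the other and give no verdict on either level.

Carried over unchanged, this pair's difference would be off by 1.1 kcal/mol, within the 1.5 kcal/mol allowed; the ranking is the same both times: the ethyl member lies lower at B3LYP-D3(BJ)/def2-SVP and at ωB97M-V/def2-TZVP.

How often such an estimate holds was counted on some computed cases of the class; for further cases it may hold less often.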